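`c1cc([C@H:2]([O:5][CH:7]=[CH2:6])[CH:9]=[CH2:3])co1`

Six atoms make up the ring in which the bonds change; going round it, they are C2, C9, C3, C6, C7 and O5, and at the transition state this ring has a chair shape. Trace it on the starting material, `[CH2:6]=[CH:7][O:5][C@H:2]([CH:9]=[CH2:3])c1ccoc1`, and you are looking at an ether with a carbon-carbon double bond on each side of the oxygen. On one side, O5 carries a plain vinyl group: C7 is bonded to the oxygen and C6 is the methylene end. On the other side, O5 is bonded to C2, a stereocentre with one hydrogen. C2 also carries a second vinyl group, with C9 next to it and C3 as the methylene end. The third group on C2 is a furan ring, attached through a ring carbon that is not next to the ring oxygen. This furan ring is the one group other than hydrogen on the six reacting atoms.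

The two methylene ends are the atoms that meet: C6-C3 forms, a new carbon-carbon bond. Across the ring, O5-C2 breaks, and the ether linkage is gone. In the same step, C7-O5 rises to a double bond and C2-C9 rises to a double bond, while C6-C7 drops to a single bond and C9-C3 drops to a single bond.

What comes out is `[O:5]=[CH:7][CH2:6][CH2:3]/[CH:9]=[CH:2]\c1ccoc1`, an open-chain aldehyde. C7 and O5 are now the aldehyde group at one end of the chain, and C6 and C3 are two methylene groups in a row. C9 and C2 are the alkene carbons at the other end. The furan ring is still attached to C2, which is now a double-bond carbon and no stereocentre, and the product is drawn with the furan ring and the chain on the same side of the alkene.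

This reaction's class has a card, which rests on 41 reactions of our own computing; each is, as drawn, a Claisen-type [3,3]-sigmatropic rearrangement of an allyl vinyl or allyl aryl ether, sulfide or amine, and has a path that joins its two ends; all of them are computed here along the path that passes through a chair-shaped saddle point and forms the new stereogenic double bond in the (Z) form, and start from a 4-substituted allyl vinyl ether. At ωB97M-V/def2-TZVP//B3LYP-D3(BJ)/def2-SVP in the gas phase, all energies are electronic; a barrier counts from the minimum at the reactant end of the path. From 26.7 kcal/mol to 30.9 kcal/mol run the middle eight tenths of the card's barriers; the median of all is 29.2 kcal/mol. How far such an estimate carries, the members show: left out in turn and given the median of the others, they are missed by 1.4 kcal/mol on the mean; for 78% of them the estimate lies within two kcal/mol. Made without this reaction, the estimate is 29.0 kcal/mol. The calculation gives a barrier of 29.3 kcal/mol. Among the card's barriers this one lies inside the span that holds eight of ten. At 0.3 kcal/mol too low, the estimate's miss is smaller than the card's mean error of 1.4 kcal/mol. At the saddle point, C6-C3: between 2.36 Å and 2.49 Å in eight of ten of the card's reactions, 2.44 Å by the card's estimate, 2.45 Å in the calculation; O5-C2: between 1.90 Å and 1.97 Å in eight of ten of the card's reactions, 1.95 Å by the card's estimate, 1.96 Å in the calculation. As judged by how far its bonds have changed, the saddle point is central.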